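`[Rh+2:3]<-1<-2<-3<-4(<-[n:6]5c(CC(=O)N)cc6c(c5-c5cccc[cH:1]5)cccc6)([O:4]C(C)=[O:5])<-[cH]5[cH-]1[cH]2[cH]3[cH]54`

Across this step N6 of the isoquinoline stays on Rh3, the carbon ring stays on the metal through all its atoms, and the amide side chain sits untouched on the carbon beside N6. O4 stays on Rh3 as well. The whole step reads `[Rh+2:3]<-1<-2<-3<-4(<-[n:6]5c(CC(=O)N)cc6c(c5-c5cccc[cH:1]5)cccc6)([O:4]C(C)=[O:5])<-[cH]5[cH-]1[cH]2[cH]3[cH]54>>[Rh+2:3]<-1<-2<-3<-4<-5(<-[O:4]=C(C)[OH:5])([c:1]6ccccc6-c6c7ccccc7cc([n:6]16)CC(=O)N)<-[cH]1[cH]5[cH]2[cH-]4[cH]31`. The change drawn is a metalation of an aromatic carbon by rhodium, with the proton passed to a bound carboxylate. Arrows mark atoms through which ligands lend electrons to the metal, and neighbouring carbons with arrows are held side-on as one unit. The neural network potential OrbMol v2 supplied the energies and coordinates.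

Now to what sits on the metal. In the starting complex Rh3 holds cyclopentadienyl and acetate, and N6 completes the set. O4 holds the metal and O5 points away from it. The system holds a single positive charge in all, and no counterion was included. The phenyl group hangs on the isoquinoline carbon next to N6, and C1 is its ortho carbon, carrying H1. By the drawing, Rh3-C1 and H1-O5 form, and C1-H1 breaks. Afterwards a new ring runs through Rh3, N6 and C1, and the acetate has become acetic acid, still held through O4, with the former H1 on O5. The drawing omits it, but at the start C1 is in contact with Rh3.

The drawing leaves some questions open. How far does C1 have to travel to reach the metal? At the transition state Rh3-C1 measures 2.19 Å; it is 2.51 Å in the first minimum and 2.02 Å in the second minimum. Where is H1 when the carbon arrives? In the first minimum C1-H1 is 1.09 Å, at the transition state 1.33 Å. At the transition state H1-O5 is 1.31 Å, in the second minimum 0.98 Å. Does H1 cross from C1 to O5 in a straight line? The angle C1-H1-O5 is 170° at the saddle. How does O4 respond as it turns from acetate oxygen to acid carbonyl? In the first minimum Rh3-O4 is 2.03 Å, at the saddle point 2.08 Å, in the second minimum 2.14 Å. How does it sit relative to the incoming carbon? The angle O4-Rh3-C1 measures 100° in the transition structure. What bite does the new ring take at the metal? At the transition state the angle N6-Rh3-C1 is 78°, in the second minimum 79°.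

Now the energies. OrbMol v2 imitates ωB97M-V/def2-TZVPD, and a small network taught at this level on similar steps corrected the electronic energies. Take them with these terms in mind. Gas-phase electronic energy is meant, measured from the starting form. This step carries a barrier of 8.1 kcal/mol. The barrier comes from one initial conformer. The second minimum sits 4.0 kcal/mol below the first. That product form then faces 12.1 kcal/mol for the reverse step. Electronic energies contain no zero-point energy, and a hydrogen moves in this step. This is a single step of the cycle, from a complex taken as formed. The start is the form with one arm of the carboxylate free, and the cost of getting there from the chelate is not counted.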